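Reading the groups off the drawing, in `FC(F)(F)[C:3]1=[C:8](C(F)(F)F)[C@@:5]2(C3OCCO3)O[C@@H:2]1[CH:9]=[CH:7]2>>FC(F)(F)[c:3]1[c:8](C(F)(F)F)[c:5](C2OCCO2)o[cH:2]1.[CH:7]#[CH:9]`, C3 and C8 each carry a trifluoromethyl group, C5 carries a dioxolane ring, attached through the carbon between its two oxygens, and C2 carries a hydrogen.

As drawn, from left to right, this step is a retro-Diels-Alder loss of an alkyne from a 7-oxanorbornadiene to a furan.

The reactant `FC(F)(F)[C:3]1=[C:8](C(F)(F)F)[C@:5]2(C3OCCO3)[CH:7]=[CH:9][C@H:2]1O2` is a bicycle: a six-membered carbon ring spanned by a single oxygen bridge, with two carbon-carbon double bonds in it. C5 and C2 are the bridgeheads, and each is bonded to that oxygen. The double bond between C9 and C7 forms a two-carbon bridge with one hydrogen on each carbon. The double bond between C8 and C3 forms the other two-carbon bridge.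

Two bonds break: C5-C7 and C2-C9. Both are single bonds from a bridgehead to a carbon of the hydrogen-bearing bridge. No pair of atoms is newly joined; the product side has changed bond orders in place of the lost bonds. C9-C7 rises to a triple bond, and this pair of carbons with its two hydrogens is one product, acetylene `C#C`. The other product is the furan `FC(F)(F)[c:3]1[cH:2]o[c:5](C2OCCO2)[c:8]1C(F)(F)F`, a five-membered ring with one oxygen. In it, C5-C8 rises to a double bond, C3-C2 rises to a double bond, and C8-C3 drops to a single bond. C5 and C2 are saturated carbons in the reactant and double-bonded ring carbons in the furan.

Throughout this class one molecule becomes two; for both reaction energies the reactant side's energy is taken off the product side's: a difference between the separate, relaxed molecules of the two sides; everything here is at B3LYP-D3(BJ)/def2-SVP in the gas phase, the geometries and harmonic frequencies too; each species counts as an ideal gas at 1 atm, 298.15 K. The correction of this step is -13.7 kcal/mol: its reaction energy is 16.2 kcal/mol in electronic energy and 2.5 kcal/mol in free energy. The entropy term alone comes to -11.1 kcal/mol: two molecules move and turn freely where one did, and what was vibration is now free motion; beside the entropy term stands -2.6 kcal/mol of zero-point energy and thermal enthalpy. Whatever the class, over 8,144 computed steps in which one molecule becomes two, the largest with 24 non-hydrogen atoms, the median of the corrections is -15.1 kcal/mol and four in five fall between -17.1 kcal/mol and -13.3 kcal/mol; for a similar step of a class not counted here: take 15.1 kcal/mol off its electronic reaction energy; margin 2.0 kcal/mol. The margin is too narrow for some kinds of splitting, though, which take off about 18 kcal/mol. Within the class, over 242 counted steps, the correction has its median at -15.6 kcal/mol; -17.3 kcal/mol to -14.8 kcal/mol holds four of five; the step told here stands over that range. To estimate the reaction energy in free energy of a further step of this class, take 15.6 kcal/mol off its electronic reaction energy and allow 1.7 kcal/mol, that range's farthest reach from its median; such a margin covers the correction alone and says nothing of how accurate either reaction energy is. On this step, by the count of molecules alone, 16.2 kcal/mol less 15.1 kcal/mol gives 1.1 kcal/mol, 1.4 kcal/mol from the computed 2.5 kcal/mol: inside the count's margin of 2.0 kcal/mol. With the class known, 16.2 kcal/mol less 15.6 kcal/mol comes to 0.6 kcal/mol, which leaves 1.9 kcal/mol to the computed 2.5 kcal/mol, outside the class's margin of 1.7 kcal/mol; of the two the rule by the count of molecules lands nearer.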